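In `O[CH:9]1[CH:3]=[N:5][CH2:8][NH:1]1` a five-membered ring holds two nitrogen atoms and three carbon atoms. C9 bears a hydroxyl group and a hydrogen, and it is bonded to the amine nitrogen N1 on one side and to the imine carbon C3 on the other. C3 is doubly bonded to N5, and the methylene carbon C8 links N5 back to N1. The whole step is `O[CH:9]1[CH:3]=[N:5][CH2:8][NH:1]1>>[H]/[N:1]=[CH:9]/O.[N+:5](=[CH-:3])=[CH2:8]`.

The products show which bonds are at stake. N1 and C9, with the hydroxyl group still on C9, leave as `[H]/[N:1]=[CH:9]/O`. C3, N5 and C8 remain as the three-atom fragment `[CH-:3]=[N+:5]=[CH2:8]`, drawn with a positive formal charge on N5 and a negative one on C3. C9-C3 breaks and C8-N1 breaks, so the ring opens at two places and falls into two molecules. C9-N1 rises to a double bond, and C8-N5 rises to a double bond.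

The saddle point and the minima on both sides of it were optimised at B3LYP-D3(BJ)/def2-SVP; every other level enters as a single point on those structures. Two questions are open. How high is the barrier for this cleavage at the level of the geometries? What do the two other levels give for the same saddle point?

A convention is needed here: unless something else is named, an energy here is an electronic energy at B3LYP-D3(BJ)/def2-SVP in the gas phase, and a barrier is counted from the minimum at the reactant end of the path. For the barrier, keeping the structures of the saddle point and of the minima on both sides as B3LYP-D3(BJ)/def2-SVP gave them, the barrier in electronic energy above the minimum at the reactant end of the path in the gas phase is 59.9 kcal/mol at B3LYP-D3(BJ)/def2-SVP, 65.9 kcal/mol at M06-2X/def2-TZVP and 67.7 kcal/mol at ωB97M-V/def2-TZVP.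

The reaction energies form a separate matter. The level of the geometries yields a reaction energy in electronic energy between the minima at the two ends of the path at B3LYP-D3(BJ)/def2-SVP in the gas phase that comes to 44.3 kcal/mol. The next level in the series returns a reaction energy in electronic energy between the minima at the two ends of the path at M06-2X/def2-TZVP//B3LYP-D3(BJ)/def2-SVP in the gas phase that comes to 50.7 kcal/mol. The remaining level has a reaction energy in electronic energy between the minima at the two ends of the path at ωB97M-V/def2-TZVP//B3LYP-D3(BJ)/def2-SVP in the gas phase that comes to 52.8 kcal/mol.

There remain the shifts of the barrier, in the same order of levels. Set against B3LYP-D3(BJ)/def2-SVP, M06-2X/def2-TZVP//B3LYP-D3(BJ)/def2-SVP raises the barrier, counted from the minimum at the reactant end of the path, by 6.1 kcal/mol, both in electronic energy in the gas phase. Set against B3LYP-D3(BJ)/def2-SVP, ωB97M-V/def2-TZVP//B3LYP-D3(BJ)/def2-SVP raises the barrier, counted from the minimum at the reactant end of the path, by 7.8 kcal/mol, both in electronic energy in the gas phase.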